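Student: For `C[C:2](C)(C[C:7](=O)[OH:8])[CH:1]=O>>C[C:2]1(C)C[C:7]1=O.O=[CH:1][OH:8]`, which bonds have to be made and broken, and what does each labelled atom bear at the two ends of the step?

Tutor: Two bonds have to be made: C2-C7 forms and C1-O8 forms. Two have to be broken: C2-C1 breaks and C7-O8 breaks. In this step a carbon-carbon bond forms, a carbon-oxygen bond forms, a carbon-carbon bond breaks and a carbon-oxygen bond breaks; the steps of its class, steps that start from one molecule, taken from two public data sets and computed anew, all share this pattern of bonds between the same elements. The sorting looks at the changing bonds and at which of them share an atom, at nothing beyond in the molecule; the members hold up to 10 non-hydrogen atoms.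

The reactant `C[C:2](C)([CH:1]=O)C[C:7](=O)[OH:8]` is one molecule with two carbonyl groups. C2 has four carbon neighbours: two methyl groups, the aldehyde carbon C1 and a methylene carbon. That methylene carbon is bonded to C7, the carbon of a carboxylic acid group, whose hydroxyl oxygen is O8. C1 bears one hydrogen and its carbonyl oxygen. At the saddle point, C1, C2, C7 and O8 form a ring of four atoms. Two molecules result. The ketone `C[C:2]1(C)C[C:7]1=O` holds a new three-membered ring of C2, C7 and the methylene carbon, and C7 now bears C2 in place of O8, beside its carbonyl oxygen. In formic acid, `O=[CH:1][OH:8]`, C1 now bears O8 with its hydrogen in place of C2.

The two barriers told here count from the minimum at the reactant end of the path; in this class one molecule passes through the saddle point; all at B3LYP-D3(BJ)/def2-SVP in the gas phase, the geometries and harmonic frequencies too. The energy that vibrations keep at absolute zero, the zero-point energy, differs between starting point and saddle point: that difference is added to the electronic barrier. This step's barrier goes from 91.9 kcal/mol in electronic energy to 89.0 kcal/mol with zero-point energy: by -2.9 kcal/mol. In the 92 steps counted for this class the median correction is -4.3 kcal/mol, four in five from -5.2 kcal/mol to -3.1 kcal/mol; this step's correction lies over that range. On a further step of the class take 4.3 kcal/mol off the electronic barrier and keep a margin of 1.2 kcal/mol: that held in at least four of five counted steps. Here: 87.6 kcal/mol with the median correction, 89.0 kcal/mol by the calculation: 1.4 kcal/mol apart, outside the margin.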